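`N[c:2]1[cH:3][c:4]([CH3:9])[cH:5][nH:7]1`

Student: In this methyl shift on the aminopyrrole ring, what happens to the two bonds to the methyl carbon on the way across?

Tutor: Begin with the bonds. One bond has to be made, C9-C3, a new bond between the methyl carbon and the ring carbon next door. One bond has to go: C9-C4 breaks. Write the reactant as `N[c:2]1[cH:3][c:4]([CH3:9])[cH:5][nH:7]1` and read the ring. C2 carries the amino group and is joined to N7 and to C3. C3 carries a hydrogen and is joined to C4. C4 carries the methyl carbon C9 and is joined to C5, and C5 leads back to N7. Now write the product, `N[C+:2]1[C@H:3]([CH3:9])[C-:4]=[CH:5][NH:7]1`. The methyl group stands on C3, which still has its hydrogen and now has four single bonds. C4 has nothing left outside the ring and is drawn with a negative charge, and C2 is drawn with a positive charge. The whole change is `N[c:2]1[cH:3][c:4]([CH3:9])[cH:5][nH:7]1>>N[C+:2]1[C@H:3]([CH3:9])[C-:4]=[CH:5][NH:7]1`.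

The methyl carbon moves from one ring atom to its neighbour, so the reacting atoms C9, C3 and C4 form a ring of three atoms at the transition state. That leaves several questions open. How high is the barrier? Where on the path does the transition state lie? How do the two bonds to C9 stand against each other there? Does the path run through in one go or with a pause?

Two conventions are needed for the walk along the path. On the measure of bonding, the bond orders are of Wiberg's kind, in the IAO basis. On the energies, the level is B3LYP-D3(BJ)/def2-SVP in the gas phase and the energies are given in electronic energy, unless something else is named; a barrier is counted from the minimum at the reactant end of the path.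

Start near the reactant end and look at the methyl carbon and its two ring partners: 25% into the stretch of the path in which the bonds change, the energy at B3LYP-D3(BJ)/def2-SVP stands at 87.5 kcal/mol; C9-C3 is 2.06 Å long (bond order 0.15), C9-C4 is 1.78 Å long (0.84).

Next, look for the top of the path. At this level of theory the transition state comes at 55% of the stretch of the path in which the bonds change, and the transition state is central. The point at that place gives the triangle of C9, C3 and C4 in detail: 55% into the stretch of the path in which the bonds change, the energy at B3LYP-D3(BJ)/def2-SVP stands at 106.7 kcal/mol; C9-C3 is 1.86 Å long (bond order 0.56), C9-C4 is 1.98 Å long (0.42). On the question of the two bonds, the calculation finds that C9-C4 and C9-C3 are about equally far along at the transition state. Each bond also has its own midpoint: C9-C4 reaches half of its change at 49% of the stretch of the path in which the bonds change, and C9-C3 reaches half of its change at 51% of that stretch. As for a pause on the way, the path runs in one stage.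

The climb itself comes out as a barrier of 106.7 kcal/mol in electronic energy above the minimum at the reactant end of the path at B3LYP-D3(BJ)/def2-SVP in the gas phase, and a second level on the same geometries gives a barrier of 105.3 kcal/mol in electronic energy above the minimum at the reactant end of the path at ωB97M-V/def2-TZVP//B3LYP-D3(BJ)/def2-SVP in the gas phase.

What remains is the product end. Look once again at the methyl carbon, at its distance to the carbon it has left and to the carbon that now holds it, and at the energy of the molecule there: 98% into the stretch of the path in which the bonds change, the energy at B3LYP-D3(BJ)/def2-SVP stands at 86.5 kcal/mol; C9-C3 is 1.59 Å long (bond order 0.93), C9-C4 is 2.26 Å long (0.06).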